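`CCC[C@@H:5]([CH3:9])[Se@@:8](C)=[O:4]`

H9-O4 forms, H9-C9 breaks and C5-Se8 breaks in `CCC[C@@H:5]([CH3:9])[Se@@:8](C)=[O:4]>>CCC[CH:5]=[CH2:9].C[Se:8][OH:4]`. As drawn, from left to right, this step is a selenoxide syn elimination.

What is the reactant? The molecule `CCC[C@@H:5]([CH3:9])[Se@@:8](C)=[O:4]` is one neutral compound, drawn with no formal charges. Se8 carries three groups: a methyl group, the oxygen O4 through a drawn double bond, and the secondary carbon C5. Both Se8 and C5 are drawn as stereocentres.

What sits at C5? Besides Se8, it bears one hydrogen, an unbranched propyl chain and the methyl carbon C9. C9 carries three hydrogens, and H9 is one of them. None of the bonds that change lies in the propyl chain.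

How are the reacting atoms connected? Read along the drawn bonds, they run H9, C9, C5, Se8, O4. The new bond H9-O4 joins the two ends of that sequence.

Which bonds are lost? H9-C9 breaks, and C5-Se8 breaks. O4 stays on Se8, and one molecule becomes two.

What is new in the products? C9-C5 rises to a double bond. That gives the terminal alkene `[CH2:9]=[CH:5]CCC`, with C9 as a methylene end and C5 bearing one hydrogen and the propyl chain. In `C[Se:8][OH:4]`, Se8 bears the methyl group and O4 through a single bond, and O4 now bears the former H9. Neither product is drawn with a stereocentre.

Both barriers are electronic energies in the gas phase, counted from the reactant at its lowest located minimum, on geometries from B3LYP-D3(BJ)/def2-SVP.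

At M06-2X/def2-TZVP this step's barrier is 24.6 kcal/mol, at ωB97M-V/def2-TZVP 25.2 kcal/mol: a move by +0.6 kcal/mol.

In its class, 57 steps computed alike, the same change comes to +0.8 kcal/mol in the median and to between +0.4 kcal/mol and +1.1 kcal/mol in eight of ten: this step lies inside that span.

Add the class's median to a barrier at M06-2X/def2-TZVP: in eight of ten or more of these steps the sum lay within 0.4 kcal/mol of the barrier at ωB97M-V/def2-TZVP; on a next step of the class allow for as much.

On this step itself 24.6 kcal/mol with the median added gives 25.4 kcal/mol, 0.2 kcal/mol from the 25.2 kcal/mol at ωB97M-V/def2-TZVP: within that allowance; with nothing added the two barriers lie 0.6 kcal/mol apart; this step is one of the 57 steps counted.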